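Which carbon of `Cl[C:7]#[CH:1]` ends up bonded to which end of the nitrogen chain in `CN(C)C(=O)[N-:9]/[N+:4](C)=[N:8]/C`?

Before any number, the structures have to be read. The chain runs N9, N4, N8. N9 bears the formal negative charge and the dimethylcarbamoyl group. N4 bears the formal positive charge and a methyl group, and N8 bears the other methyl group and is drawn doubly bonded to N4. The partner is a two-carbon alkyne: C7 carries the chlorine and C1 carries the hydrogen. The two ends of the chain are different, and so are the two ends of the alkyne, so two ways of joining them exist.

On path 1, written as `CN(C)C(=O)[N-:9]/[N+:4](C)=[N:8]/C.Cl[C:7]#[CH:1]>>CN(C)C(=O)[N:9]1[N:4](C)[N:8](C)[CH:1]=[C:7]1Cl`, the new bonds are N8-C1 and N9-C7, and the chlorine comes to stand on the carbon next to N9. On path 2, written as `CN(C)C(=O)[N-:9]/[N+:4](C)=[N:8]/C.Cl[C:7]#[CH:1]>>CN(C)C(=O)[N:9]1[N:4](C)[N:8](C)[C:7](Cl)=[CH:1]1`, the new bonds are N8-C7 and N9-C1, and the chlorine comes to stand on the carbon next to N8. Each drawn product holds a ring of five atoms: N9, N4, N8 and the two former alkyne carbons. In both, N8-N4 drops to a single bond and the triple bond between C1 and C7 drops to a double bond.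

The drawings leave the stretch between these ends open. How far has each new bond come at the transition state of each path? How high is each barrier, and do the two differ by enough to name one path? Where do the two transition states part, if anywhere?

Bond progress needs a yardstick, and charges need one as well. By bond order is meant the Wiberg bond order in the IAO basis, by charge the IAO charge, at B3LYP-D3(BJ)/def2-SVP.

Path 1 comes first. At its transition state the reacting atoms form a ring of five atoms. N8-C1 stands at 34% of its change in bond order at the transition state of path 1, and N9-C7 stands at 26% of its change in bond order. Path 2 also has a ring of five atoms at its transition state, with the two carbons exchanged between the nitrogen ends. N8-C7 stands at 29% of its change in bond order at the transition state of path 2, and N9-C1 stands at 31% of its change in bond order.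

Now the energies, and first what they mean. The level is ωB97M-V/def2-TZVP//B3LYP-D3(BJ)/def2-SVP in the gas phase and the energies are given in electronic energy, unless something else is named; a barrier is counted from the separated molecules. How high, then, does each path stand? The barrier in electronic energy above the separated molecules at ωB97M-V/def2-TZVP//B3LYP-D3(BJ)/def2-SVP in the gas phase on path 1, 14.9 kcal/mol, and that on path 2, 14.4 kcal/mol, are about the same. Can the gap be pinned down? The barrier in electronic energy above the separated molecules at ωB97M-V/def2-TZVP//B3LYP-D3(BJ)/def2-SVP in the gas phase of path 2 and that of path 1 lie 0.5 kcal/mol apart, which counts as about the same. Does that allow a verdict? Path 2 and path 1 lie too close to name a winner.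

That leaves the sceptic's remaining question: do the transition states differ anywhere? Take the bonds again. Is one new bond running ahead of the other on path 2? At the transition state of path 2, N9-C1 and N8-C7 are about equally far along. And where do the transition states lie on their paths? The transition state is early in both paths.

Next come the atoms that meet, beginning with N8, the end of the chain with the methyl group. The charge on N8 at the transition state of path 1, -0.17 e, and that at the transition state of path 2, -0.18 e, are about the same. Then comes N9, the end with the dimethylcarbamoyl group: path 1 shows a charge of -0.27 e on N9 at the transition state of path 1, and path 2 shows a charge of -0.25 e on N9 at the transition state of path 2. On the alkyne, path 1 shows a charge of -0.12 e on C7 at the transition state of path 1 and a charge of -0.22 e on C1. Path 2 shows a charge of -0.12 e on C7 at the transition state of path 2 and a charge of -0.21 e on C1.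

What of the drawn products, `CN(C)C(=O)N1C(Cl)=CN(C)N1C` and `CN(C)C(=O)N1C=C(Cl)N(C)N1C`, with their chlorine on different ring carbons? The reaction energy in electronic energy between the separate, relaxed molecules of the two sides at ωB97M-V/def2-TZVP//B3LYP-D3(BJ)/def2-SVP in the gas phase on path 2, -64.1 kcal/mol, is lower than that on path 1, -62.8 kcal/mol.

Finally, what does the method that made the geometries give for the two barriers? The barrier in electronic energy above the separated molecules at B3LYP-D3(BJ)/def2-SVP in the gas phase on path 1, 8.4 kcal/mol, and that on path 2, 8.7 kcal/mol, are about the same.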